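What does it take for the radical carbon of this ring to bond to its own allyl group? Let us put the step on the board: `c1c(cccc1)-c1n(c(=O)[c:7]c(n1)OC[CH:5]=[CH2:1])Cc1ccccc1>>c1cccc(c1)-c1nc2[c:7]([C@@H:5]([CH2:1])CO2)c(n1Cc1ccccc1)=O`. The drawing shows an attack of an aryl radical on an allyl group that closes a five-membered ring. We read the left side. C7 is the radical carbon, in a six-membered ring with two nitrogens. Its neighbours are the carbonyl carbon and the ring carbon that bears the allyl oxygen. A benzyl group sits on one ring nitrogen, and a phenyl group sits on the carbon next to that nitrogen. In the allyl group, C5 is the inner alkene carbon and C1 the terminal one. Now we read the right side. C5-C7 forms, and C1-C5 drops to a single bond. C1 is left as a methylene radical outside the new ring. Two questions come from this drawing. How long is the forming bond at the saddle point, and how much has C1-C5 changed there? The computation yields C5-C7 measuring 2.37 Å at the transition state and C1-C5 at 1.34 Å at the transition state. Beside these we set the two sides of the step: C1-C5 at 1.32 Å at the reactant end, C1-C5 at 1.49 Å at the path's end and C5-C7 at 1.51 Å at the product end. How high is the climb, and where does the step finish? For the energies, the measure is gas-phase electronic energy, from the path's first minimum. The source of geometries and energies is a neural network potential, OrbMol v2. The climb comes out as a barrier of 1.7 kcal/mol. The step as drawn finishes with a reaction energy of -37.0 kcal/mol, from the first minimum to the last. The barrier is that of one starting conformer. The potential aims to copy ωB97M-V in def2-TZVPD.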